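`CC(C)(C)C(=O)[C@H]1C[C@H:5]2[CH:6]=[N:7][C@@H:2]1[N:1]=[N:4]2`

In this case the reacting atoms are best read off the drawing first. C2 carries N1, N7 and the ring carbon that bears the tert-butyl ketone group. C5 carries N4, C6 and a methylene carbon, and that methylene carbon is joined in turn to the ketone-bearing carbon. N7 and C6 are joined by a double bond, and N1 and N4 by another. The main ring of the reactant is six-membered, and a bridge of two nitrogen atoms spans it. The step as drawn is `CC(C)(C)C(=O)[C@H]1C[C@H:5]2[CH:6]=[N:7][C@@H:2]1[N:1]=[N:4]2>>CC(C)(C)C(=O)[C@H]1C[CH:5]=[CH:6][N:7]=[CH:2]1.[N:4]#[N:1]`. As drawn, from left to right, this step is a retro-Diels-Alder loss of dinitrogen from the bicyclic adduct of an azine and an alkene. C5-N4 and N1-C2 break, and N1 and N4 leave as dinitrogen. In what remains of the ring, C5-C6 rises to a double bond and C2-N7 rises to a double bond, while N7-C6 drops to a single bond; in the departing dinitrogen, N1-N4 rises to a triple bond.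

From these structures the forecaster reasoned that the two breaking bonds would differ. It expected the lone pair of N7 to ease the electron deficiency developing at C2 as N1-C2 stretched, and it judged that C5 would have no comparable help. The forecaster concluded that N1-C2 should run ahead of C5-N4. It pictured one asynchronous concerted event, with a single transition state and no intermediate. The forecaster reasoned that so strongly exothermic a step should reach its transition state early. It guessed a figure for the barrier in electronic energy as well.

The level is B3LYP-D3(BJ)/def2-SVP in the gas phase and the energies are given in electronic energy, unless something else is named; a barrier is counted from the minimum at the reactant end of the path. Bond orders are Wiberg bond orders in the IAO basis.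

Where does the transition state lie? The transition state lies at 27% of the stretch of the path in which the bonds change. For the breaking bonds C5-N4 and N1-C2, 27% into the stretch of the path in which the bonds change, the electronic energy at B3LYP-D3(BJ)/def2-SVP in the gas phase stands at 8.0 kcal/mol above the minimum at the reactant end of the path; C5-N4 is 1.86 Å long (bond order 0.56), N1-C2 is 1.80 Å long (0.58).

Do the two bonds change together or one after the other? The blind forecast that N1-C2 would change before C5-N4 along the path stays open: the calculation does not settle it. At the transition state, C5-N4 and N1-C2 are about equally far along. The blind forecast that the path would run in one stage holds: along the path the bonds change in one stage. On the location of the saddle point, the blind forecast that the transition state would be early holds: the two breaking bonds have made 39% of their change in bond order at the transition state, on average: by that measure (under 40% early, over 60% late) it is early; where it lies on the way, in per cent of the stretch, is another measure.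

Two figures describe the climb. The first is an 11.6 kcal/mol barrier in electronic energy above the minimum at the reactant end of the path at ωB97M-V/def2-TZVP//B3LYP-D3(BJ)/def2-SVP in the gas phase. The path's own figure is an 8.0 kcal/mol barrier in electronic energy above the minimum at the reactant end of the path at B3LYP-D3(BJ)/def2-SVP in the gas phase. The blind forecast of 25.0 kcal/mol for the barrier in electronic energy above the minimum at the reactant end of the path at B3LYP-D3(BJ)/def2-SVP in the gas phase came out 17.0 kcal/mol too high.

Turning again to C5-N4 and N1-C2, 98% into the stretch of the path in which the bonds change, the electronic energy at B3LYP-D3(BJ)/def2-SVP in the gas phase stands at 20.0 kcal/mol below the minimum at the reactant end of the path; C5-N4 is 2.57 Å long (bond order 0.05), N1-C2 is 2.45 Å long (0.06). The point at 98% of that stretch is not the path's end: its energy stands 11.7 kcal/mol above the minimum at the product end of the path. The step has a reaction energy of -31.7 kcal/mol in electronic energy between the minima at the two ends of the path at B3LYP-D3(BJ)/def2-SVP in the gas phase.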